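A forecaster shown these structures would first ask which end of the one molecule binds which end of the other. The step as drawn is `[CH2:7]=[S+:5][O-:4].C[C:6](C)=[CH:3]c1ncco1>>C[C:6]1(C)[CH2:7][S:5][O:4][C@@H:3]1c1ncco1`. The step drawn here, read from left to right, is a 1,3-dipolar cycloaddition of a sulfine (a thiocarbonyl oxide) to an alkene. Partner A is `[CH2:7]=[S+:5][O-:4]`, which bears O4, S5 and C7, and partner B is `C[C:6](C)=[CH:3]c1ncco1`, which bears C3 and C6. In partner A, C7 is the methylene carbon, O4 is the oxygen, and S5 stands between them. In partner B, C6 bears two methyl groups and C3 bears the oxazole ring. The new bonds C7-C6 and O4-C3 close a five-membered ring of C3, C6, C7, S5 and O4.

The forecaster reasoned that the oxygen end of the dipole was the more nucleophilic terminus. It reasoned that the oxazole ring withdrew electron density and, mistakenly, that this made C3 the more electrophilic alkene carbon; such a ring in fact makes the far carbon, C6, the more electrophilic one. The forecaster expected O4-C3 to be well advanced at the transition state. C7-C6 was expected to trail, since C6 would become a quaternary centre flanked by two methyl groups and the carbon terminus was thought the less reactive end. So C7-C6 should be the longer of the two distances. For the barrier, the forecaster argued that the small, reactive dipole and the activated alkene would lower it. Building the quaternary carbon and losing the conjugation between alkene and oxazole should raise it. The forecaster judged that the transition state, with bond formation averaged over the two bonds, would stand central on the path.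

The calculation locates a saddle point with a single imaginary frequency of 425i cm-1, on the exo path, and the path runs in one stage. The optimised structure has a C7-C6 distance of 2.04 Å at the transition state. The forecast of 2.45 Å for C7-C6 is 0.41 Å longer than the calculated value. The second new bond appears with an O4-C3 distance of 2.47 Å. The forecast of 2.05 Å for O4-C3 is 0.42 Å shorter than the calculated value. The closed ring has a C7-C6 distance of 1.55 Å at the product end of the path and an O4-C3 distance of 1.42 Å.

For the bonding itself, by bond order is meant the Wiberg bond order in the IAO basis, by charge the IAO charge, at B3LYP-D3(BJ)/def2-SVP. The saddle point carries a bond order of 0.48 for C7-C6 at the transition state and a bond order of 0.22 for O4-C3. C7-C6 has made 49% of its change in bond order, and O4-C3 has made 23% of its change in bond order. On average the two forming bonds stand at 36% of their change in bond order, with a synchronicity of 0.64 at the transition state. The blind forecast that the transition state would be central does not hold: this is an early transition state. Along the path O4-C3 lags behind C7-C6, and in the motion across the saddle point, of the stretching of the two forming bonds in the imaginary mode, C7-C6 makes up 93%. Among the bonds already present, the same structure has a bond order of 1.27 for C7-S5 at the transition state, a bond order of 1.36 for C6-C3 and a bond order of 1.18 for S5-O4. Charge moves between the molecules as well: partner A has taken up 0.12 e of charge at the transition state, and partner B has given up 0.12 e of charge at the transition state.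

Energy is the remaining question. What follows is electronic energy at ωB97M-V/def2-TZVP on geometries from B3LYP-D3(BJ)/def2-SVP in the gas phase wherever nothing else is named, with each barrier counted from the complex of the two partners. The price of reshaping the molecules comes first: the electronic distortion energy of partner A at B3LYP-D3(BJ)/def2-SVP in the gas phase, 13.8 kcal/mol, and that of partner B, 14.1 kcal/mol, are about the same. Against it stands an electronic interaction energy of -19.3 kcal/mol between the two distorted partners at the transition state at B3LYP-D3(BJ)/def2-SVP in the gas phase. The step as a whole carries a reaction energy of -25.0 kcal/mol in electronic energy between the minima at the two ends of the path at ωB97M-V/def2-TZVP//B3LYP-D3(BJ)/def2-SVP in the gas phase. The path from the separated molecules has an 8.5 kcal/mol barrier in electronic energy above the separated molecules at B3LYP-D3(BJ)/def2-SVP in the gas phase. For the climb from the complex, the calculation gives a 26.6 kcal/mol barrier in electronic energy above the complex of the two partners at ωB97M-V/def2-TZVP//B3LYP-D3(BJ)/def2-SVP in the gas phase. The blind forecast of 16.0 kcal/mol for the barrier in electronic energy above the complex of the two partners at ωB97M-V/def2-TZVP//B3LYP-D3(BJ)/def2-SVP in the gas phase lies 10.6 kcal/mol under the calculated value.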